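`CC(C)(C)c1ccc(NC(=O)N2C[CH2:6][N:7]([CH2:5]CC2)[C:1](=[O:3])[CH2:2][CH:4]2CCCC2)cc1`

Three rings here: a benzene ring, a seven-membered ring with two nitrogens, and a cyclopentane ring. No two of them share an atom. A urea link joins the benzene ring to one nitrogen of the seven-membered ring. A tert-butyl group sits opposite that link on the benzene ring. The other ring nitrogen, N7, carries an acyl group, and C2 ties its carbonyl carbon, C1, to C4 of the cyclopentane ring. Here it is: `CC(C)(C)c1ccc(NC(=O)N2C[CH2:6][N:7]([CH2:5]CC2)[C:1](=[O:3])[CH2:2][CH:4]2CCCC2)cc1`. The moving part is C1-N7, with O3 on C1, and C5 and C6 on N7. No bond forms or breaks: this is a rotation around the bond from carbon to nitrogen in a tertiary amide. I start with the bond and its two neighbours on each end. Behind both energies and geometries stands OrbMol v2, a neural network potential. A forecast came first, though.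

The forecaster had the drawing, the type of step and a note on the start, and no number. It read C1-N7 as an ordinary dialkyl amide bond, with partial double-bond character from nitrogen lone-pair donation into the carbonyl. It reasoned that rotation breaks this conjugation, leaving lost resonance to set the barrier and sterics only to adjust it. It judged that the cyclopentyl group, one atom beyond C2, could swing away, adding only modest crowding and trimming the barrier slightly. It took the flexible seven-membered ring, the wider angle at N7, the ease of pyramidalising that nitrogen and the lack of any surroundings to stabilise the polar planar form as signs of a fairly typical or slightly lowered barrier. It saw the end states as differing only in whether C5, on the three-carbon bridge, or C6, on the two-carbon bridge, faces O3, with the distant urea nitrogen and aryl group acting weakly through space, and it committed to a small positive energy difference. It also reasoned that lost conjugation and a pyramidal nitrogen would stretch the axis at the saddle.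

Now the calculation. The measure is gas-phase electronic energy, from the starting minimum, except where stated. I read an 11.1 kcal/mol barrier in electronic energy. A single starting conformer underlies the barrier. The thermal terms give a barrier of 10.2 kcal/mol in free energy (298 K, one atmosphere, low modes after Grimme). Only one of the two paths over the top was calculated. I note 15.8 kcal/mol in electronic energy for the reverse step. The end lies 4.7 kcal/mol below the start in electronic energy. The free energy of the step at 298 K comes to -4.6 kcal/mol.

Now I follow the atoms. C6 and C5 trade places: C6 is on the side of O3 in the starting form, C5 in the final form. The torsion angle O3-C1-N7-C5 runs from about 175° in the starting form to 67° at the top of the barrier and to about 10° in the final form. In the starting form the dihedral angle O3-C1-N7-C6 is about -15°, at the top of the barrier -66°, in the final form about 165°. At the top of the barrier C6 and C5 straddle the carbonyl plane and lean toward O3. C1-N7 runs from 1.38 Å in the starting form to 1.44 Å at the top of the barrier and to 1.38 Å in the final form. At the top of the barrier the sum of the three bond angles at N7 comes to about 340°; it is 359° in the starting form and 356° in the final form. C1-O3 goes from 1.22 Å through 1.20 Å at the top of the barrier to 1.23 Å. C1-C2 goes from 1.51 Å through 1.50 Å at the top of the barrier to 1.51 Å. The torsion angle N7-C1-C2-C4 moves from about 110° through 173° at the top of the barrier to about -85°. A turn about C1-C2 comes with the motion. OrbMol v2 was fitted to ωB97M-V with def2-TZVPD.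

I set the forecast beside all this. The forecast of 16.5 kcal/mol for the barrier in electronic energy proved 5.4 kcal/mol too high. The guess for end minus start in electronic energy, 0.3 kcal/mol, came out 5.0 kcal/mol too high. The guess for the axis at the transition state, 1.45 Å, turned out 0.01 Å too long.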